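`O=c1o[cH:9][cH:4][cH:5][c:1]1C(F)(F)F.CC(C)(C)[C:7]#[CH:2]>>CC(C)(C)[C:7]1=[CH:2][C@H:9]2OC(=O)[C@:1]1(C(F)(F)F)[CH:5]=[CH:4]2`

`O=c1o[cH:9][cH:4][cH:5][c:1]1C(F)(F)F.c1coc([C:7]#[CH:2])c1>>O=C1O[C@H:9]2[CH:4]=[CH:5][C@:1]1(C(F)(F)F)[C:7](c1ccco1)=[CH:2]2`

One class holds both reactions shown: taken from left to right as drawn, either one is a Diels-Alder reaction of a 2-pyrone with an alkyne.

The tert-butyl member and the 2-furyl member have the same pyrone on the left-hand side, a six-membered ring of five carbons and one oxygen. In this pyrone, C1 carries the trifluoromethyl group and is bonded to the carbonyl carbon, while C9 carries one hydrogen and is bonded to the ring oxygen. Its partner on the left-hand side is a terminal alkyne, with a hydrogen on C2 and the varied group on C7. The right-hand side of each reaction is one bridged bicyclic molecule. In both reactions C1-C7 forms and C9-C2 forms, and no bond breaks as drawn. C5-C4 rises to a double bond. C1-C5 drops to a single bond, and C4-C9 drops to a single bond. C7-C2, a triple bond on the left-hand side, is a double bond on the right-hand side. The carbonyl carbon and the ring oxygen form a two-atom bridge between C1 and C9 in the product. The one group changed from member to member is the group on C7: a tert-butyl group in the tert-butyl member, and in the 2-furyl member a furan ring joined through the carbon next to its oxygen. On each side this group stands directly on C7, an atom whose bonds change. On the right-hand side, C7 is also bonded to C1, so the varied group stands next to the carbon that carries the trifluoromethyl group.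

The structures of reactants and products were optimised once, at B3LYP-D3(BJ)/def2-SVP, and both levels use them; lower means further towards the negative; at 1.0 kcal/mol or less apart, two reaction energies are too close to call; neither the kind of energy nor the medium changes: each number is an electronic reaction energy in the gas phase; one definition serves both members: right-hand side less left-hand side, taken between the separate, relaxed molecules of the two sides.

Taken at B3LYP-D3(BJ)/def2-SVP, the reaction energy is -31.2 kcal/mol in the tert-butyl member's case and -35.5 kcal/mol in the 2-furyl member's; the two differ by 4.3 kcal/mol, with the 2-furyl member the lower.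

The tert-butyl member's reaction energy at ωB97M-V/def2-TZVP amounts to -32.1 kcal/mol, the 2-furyl member's to -37.7 kcal/mol; the 2-furyl member's reaction energy is the lower of the two, by 5.6 kcal/mol.

On paper, the 2-furyl member's reaction forwards and the tert-butyl member's backwards add up to an exchange, whose energy is the 2-furyl member's reaction energy less the tert-butyl member's.

The step from B3LYP-D3(BJ)/def2-SVP to ωB97M-V/def2-TZVP changes the reaction energy of the tert-butyl member by -0.9 kcal/mol and that of the 2-furyl member by -2.2 kcal/mol; the difference was -4.3 kcal/mol and becomes -5.6 kcal/mol: a change of 1.3 kcal/mol.

In this class, where 533 pairs of 315 reactions are counted, 0.4 kcal/mol is the median size of a difference's change, 1.9 kcal/mol that of a reaction energy's shift; in eight pairs out of ten the change is 0.9 kcal/mol or less; for the 414 pairs that can be ranked at B3LYP-D3(BJ)/def2-SVP, the ranking at ωB97M-V/def2-TZVP is the same in 391, reversed in none and too close to call in 23; this pair is part of that count.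

For a pair of the class that was not counted, the difference at ωB97M-V/def2-TZVP can be put equal to the one at B3LYP-D3(BJ)/def2-SVP, a rule that is off by 0.9 kcal/mol or less eight times out of ten; of the 414 ranked pairs the ranking survives in 391; one reaction energy alone shifts by 1.9 kcal/mol in the median, at least double the 0.4 kcal/mol of a difference; whether either level is right in itself, these counts do not say.

This pair's own difference changes by 1.3 kcal/mol between the two settings, outside the rule's 0.9 kcal/mol; the 2-furyl member stays the lower member, at B3LYP-D3(BJ)/def2-SVP and at ωB97M-V/def2-TZVP.

How often such an estimate holds was counted on some computed cases of the class; for further cases it may hold less often.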